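Start at the reacting atoms, as drawn: `CC(=O)Oc1ccc([C:7]#[N+:4][S-:8])cc1.Cl[C:5]#[CH:3]>>CC(=O)Oc1ccc(-[c:7]2[n:4][s:8][c:5](Cl)[cH:3]2)cc1`. C7 carries a benzene ring, and that ring has an acetoxy group in the para position relative to C7. N4 is the middle atom of the dipole, with a formal plus charge, and S8 at its end has a formal minus charge and no further substituent. On the other partner, C5 carries chlorine and C3 carries hydrogen. The step drawn here, read from left to right, is a 1,3-dipolar cycloaddition of a nitrile sulfide to an alkyne.

Left side: the nitrile sulfide `CC(=O)Oc1ccc([C:7]#[N+:4][S-:8])cc1` is an aryl group on a chain of C7, N4 and S8, and the alkyne `[CH:3]#[C:5]Cl` is chloroacetylene. Right side: the product `CC(=O)Oc1ccc(-[c:7]2[cH:3][c:5](Cl)[s:8][n:4]2)cc1` is one neutral molecule, a chloroisothiazole joined through a carbon-carbon bond to the acetoxyphenyl group. The isothiazole is a five-membered ring of three carbons, one nitrogen and one sulfur. The nitrile sulfide supplies C7, N4 and S8 to that ring, and the alkyne supplies C3 and C5.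

New on the product side are two bonds: C7-C3 forms, joining the aryl-bearing carbon to the hydrogen-bearing carbon, and S8-C5 forms, joining sulfur to the chlorine-bearing carbon. The ring reads C7, N4, S8, C5, C3 and back to C7. No bond is gone outright. C7-N4 and C3-C5 are drawn triple on the left and stand as ring bonds on the right. The formal charges on N4 and S8 are absent from the product as drawn.

Each reaction energy is taken between the separate, relaxed molecules of the two sides; the energies are electronic, in the gas phase; the geometries come from B3LYP-D3(BJ)/def2-SVP and stay the same at both levels. This step's reaction energy is -84.1 kcal/mol at B3LYP-D3(BJ)/def2-SVP and -81.8 kcal/mol at B3LYP-D3(BJ)/def2-TZVP: the reaction energy shifts by +2.3 kcal/mol. For this class (396 counted steps), the shift has a median of +3.0 kcal/mol, eight of ten from +1.8 kcal/mol to +4.3 kcal/mol; this step is among those counted and lies inside that span. For a further step of this class, add 3.0 kcal/mol to the value at B3LYP-D3(BJ)/def2-SVP, and the result estimates that step's reaction energy at B3LYP-D3(BJ)/def2-TZVP, allowing 1.3 kcal/mol (how far that span reaches from its median); the margin tells how well the one level can stand in for the other in this class, not how accurate either is. Applied to this step, the rule turns -84.1 kcal/mol into -81.1 kcal/mol (plus 3.0 kcal/mol); the value computed at B3LYP-D3(BJ)/def2-TZVP is -81.8 kcal/mol, 0.7 kcal/mol away, inside the margin.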